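Two bonds have to be made in `Clc1ccc([N:5]=[N+:9]=[N-:2])cc1.CS(=O)(=O)[C:7](C)=[CH2:6]>>CS(=O)(=O)[C@:7]1(C)[N:5](c2ccc(Cl)cc2)[N:9]=[N:2][CH2:6]1`: N5-C7 and N2-C6. Nothing leaves either molecule. N5 is the azide nitrogen that carries the chlorophenyl ring, and N2 is the terminal nitrogen of the azide. C7 carries the methyl group and the methylsulfonyl group, and C6 is the methylene end of the alkene. N5-N9 and C7-C6 are drawn as double bonds, and each drops to a single bond. In the product, C7, N5, N9, N2 and C6 make up a ring of three nitrogens and two carbons.

As drawn, from left to right, this step is a 1,3-dipolar cycloaddition of an azide to an alkene.

In the calculation, the reacting atoms at the saddle point form a ring of five atoms. That saddle point and the minima on both sides were optimised at B3LYP-D3(BJ)/def2-SVP. Each other level discussed here, B3LYP/def2-SVP, B3LYP-D3(BJ)/def2-TZVP and ωB97M-V/def2-TZVP, is a single point on those structures. What does going from the level of the optimisation to each of these do to the barrier, and in which direction? How high is each barrier then? And how much energy separates the product from the reactants at each level?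

The setting, unless another is named: electronic energy, B3LYP-D3(BJ)/def2-SVP, the gas phase, with a barrier measured from the separated molecules.

The first level to take shares its basis set with the optimisation: set against B3LYP-D3(BJ)/def2-SVP, B3LYP/def2-SVP//B3LYP-D3(BJ)/def2-SVP raises the barrier, counted from the separated molecules, by 11.4 kcal/mol; both barriers are in electronic energy in the gas phase. Next comes the other basis set, with the functional of the optimisation: set against B3LYP-D3(BJ)/def2-SVP, B3LYP-D3(BJ)/def2-TZVP//B3LYP-D3(BJ)/def2-SVP raises the barrier, counted from the separated molecules, by 6.4 kcal/mol; both barriers are in electronic energy in the gas phase. The third level pairs that same basis set with another functional: set against B3LYP-D3(BJ)/def2-SVP, ωB97M-V/def2-TZVP//B3LYP-D3(BJ)/def2-SVP raises the barrier, counted from the separated molecules, by 8.4 kcal/mol; both barriers are in electronic energy in the gas phase.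

Now the barriers themselves, beginning from the level of the optimisation. This saddle point stands at a 9.6 kcal/mol barrier above the separated molecules, in electronic energy at B3LYP-D3(BJ)/def2-SVP in the gas phase. In the same order as before, the first single point gives a 21.0 kcal/mol barrier above the separated molecules, in electronic energy at B3LYP/def2-SVP//B3LYP-D3(BJ)/def2-SVP in the gas phase. The second single point gives a 16.0 kcal/mol barrier above the separated molecules, in electronic energy at B3LYP-D3(BJ)/def2-TZVP//B3LYP-D3(BJ)/def2-SVP in the gas phase. The third gives an 18.0 kcal/mol barrier above the separated molecules, in electronic energy at ωB97M-V/def2-TZVP//B3LYP-D3(BJ)/def2-SVP in the gas phase.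

The other end of the path is the product, taken in the same order of levels. The optimisation itself carries a -32.4 kcal/mol reaction energy between the separate, relaxed molecules of the two sides, in electronic energy at B3LYP-D3(BJ)/def2-SVP in the gas phase. The first single point carries a -21.0 kcal/mol reaction energy between the separate, relaxed molecules of the two sides, in electronic energy at B3LYP/def2-SVP//B3LYP-D3(BJ)/def2-SVP in the gas phase. The second carries a -21.7 kcal/mol reaction energy between the separate, relaxed molecules of the two sides, in electronic energy at B3LYP-D3(BJ)/def2-TZVP//B3LYP-D3(BJ)/def2-SVP in the gas phase. The third carries a -30.2 kcal/mol reaction energy between the separate, relaxed molecules of the two sides, in electronic energy at ωB97M-V/def2-TZVP//B3LYP-D3(BJ)/def2-SVP in the gas phase.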